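The groups at the reacting atoms can be read straight off the drawing: `COc1cccc([C:3](=[CH2:6])[N-:1][N+:8]#[C:4]C)c1>>COc1cccc([C:3]2=[N:1][N:8]=[C:4](C)[CH2:6]2)c1`. As drawn, from left to right, this step is a 1,5-electrocyclisation of an N-vinyl nitrile imine.

C3 carries the aryl ring, a phenyl ring with a methoxy group meta to C3, and it is the inner carbon of the vinyl group. The outer carbon of that group, C6, is a methylene end with two hydrogens and no other substituent. C3 also carries N1, which is drawn with a formal negative charge. N1 is joined to N8, drawn with a formal positive charge, and N8 is joined by a triple bond to C4. C4 carries one methyl group. The open chain therefore runs C6, C3, N1, N8, C4: five atoms, with a methylene carbon at one end and a methyl-bearing carbon at the other. The aryl ring and the methyl group hang on this chain, and they carry none of the bonds that change.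

The two ends of the chain are the atoms that link up: C4-C6 forms, as a new carbon-carbon bond. In the same step, the C3-C6 bond drops to a single bond and N1-C3 rises to a double bond. C4-N8 drops from a triple bond to a double bond. Both hydrogens stay on C6, and the formal charges on the two nitrogens are gone. The product, `COc1cccc([C:3]2=[N:1][N:8]=[C:4](C)[CH2:6]2)c1`, is a neutral five-membered ring with two adjacent nitrogens, and its methylene C6 stands between C3, still bearing the aryl ring, and C4, still bearing the methyl group.

Counted from the reactant at its lowest located minimum: electronic energies, gas phase, geometries from B3LYP-D3(BJ)/def2-SVP throughout. Between B3LYP-D3(BJ)/def2-SVP and ωB97M-V/def2-TZVP this step's barrier moves by -3.0 kcal/mol: from 16.6 kcal/mol to 13.6 kcal/mol. For that change the class's median is -3.3 kcal/mol over 99 steps computed alike; eight of ten lie between -4.6 kcal/mol and -2.9 kcal/mol; this step lies inside that span. In eight of ten or more of these steps the class's median, added to the barrier at B3LYP-D3(BJ)/def2-SVP, gave the barrier at ωB97M-V/def2-TZVP to within 1.3 kcal/mol: on a next step of the class computed alike allow for that much. For this step too the sum came within the allowance: 13.3 kcal/mol, 0.3 kcal/mol from its barrier at ωB97M-V/def2-TZVP; without the median added the miss is 3.0 kcal/mol; this step is itself among the 99 steps counted.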